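`C/[N:7]=[N+:2](\C)[N-:5]C(=O)C(F)(F)F.Cl[C:3]#[CH:1]>>C[N:7]1[N:2](C)[N:5](C(=O)C(F)(F)F)[CH:1]=[C:3]1Cl`

`C/[N:7]=[N+:2](\C)[N-:5]C1CC1.Cl[C:3]#[CH:1]>>C[N:7]1[N:2](C)[N:5](C2CC2)[CH:1]=[C:3]1Cl`

Taken from left to right as drawn, the one reaction is a 1,3-dipolar cycloaddition of an azimine to an alkyne and so is the other.

One group separates the two reactions: the trifluoroacetyl member has a trifluoroacetyl group where the cyclopropyl member has a cyclopropyl group. On the left-hand side of each stands an open chain of three nitrogens, N7, N2 and N5, with a methyl group on N7 and another on N2, a double bond N7-N2, a positive formal charge on N2 and a negative one on N5. Beside it stands the alkyne, with chlorine on C3 and hydrogen on C1. On the right-hand side of each stands one molecule, a five-membered ring of N7, N2, N5, C1 and C3, with no formal charges. This ring has two bonds that the left-hand side lacks: N7-C3 and N5-C1. The double bond N7-N2 drops to a single bond, and the triple bond C3-C1 drops to a double bond. The changed group sits on N5, an atom whose bonds change: on the left-hand side on the negatively charged end of the nitrogen chain, on the right-hand side on the ring nitrogen bonded to C1. It is joined to N5 through its carbonyl carbon in the trifluoroacetyl member and through a carbon of its three-membered ring in the cyclopropyl member.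

Reactants and products keep their gas-phase structures, and the solvent model is applied to these in a single-point calculation; the reaction energies compared are electronic ones, from the single level B3LYP-D3(BJ)/def2-SVP; lower means more negative or less positive, and a lower member is named only where the two differ by more than 1.0 kcal/mol; right-hand side less left-hand side, taken between the separate, relaxed molecules of the two sides: that is either member's reaction energy. The reaction energies in the gas phase are -69.6 kcal/mol (the trifluoroacetyl member) and -61.2 kcal/mol (the cyclopropyl member): a difference of 8.4 kcal/mol, and the trifluoroacetyl member lies lower. Taken in a conductor-like polarizable continuum model of acetonitrile, the reaction energy is -60.8 kcal/mol in the trifluoroacetyl member's case and -56.4 kcal/mol in the cyclopropyl member's; the two differ by 4.4 kcal/mol, with the trifluoroacetyl member the lower. The difference, the cyclopropyl member's reaction energy less the trifluoroacetyl member's, is itself a reaction energy: that of a formal exchange, the cyclopropyl member's reaction run forwards and the trifluoroacetyl member's run backwards. The shifts from the gas phase to the conductor-like model of acetonitrile are +8.8 kcal/mol (the trifluoroacetyl member) and +4.8 kcal/mol (the cyclopropyl member): the difference goes from +8.4 kcal/mol to +4.4 kcal/mol, a change of 4.0 kcal/mol. From 377 reactions of this class 570 pairs were formed and counted: this change of medium shifts a reaction energy by 6.7 kcal/mol and the difference within a pair by 1.4 kcal/mol, median sizes; in eight pairs out of ten the difference changes by at most 3.1 kcal/mol; 447 pairs can be ranked in the gas phase, and in the conductor-like model of acetonitrile the ranking is unchanged in 399, reversed in 4 and lost, as too close, in 44; this pair is part of that count. On a further pair from this class, estimate the difference in the conductor-like model of acetonitrile by the one in the gas phase; eight times out of ten the two lie within 3.1 kcal/mol; the ranking is kept in 399 of 447 ranked pairs; one reaction energy alone shifts by 6.7 kcal/mol in the median, at least double the 1.4 kcal/mol of a difference; the accuracy of the continuum model is not what these counts test. This pair's own difference changes by 4.0 kcal/mol between the two settings, outside the rule's 3.1 kcal/mol; in the gas phase as in the conductor-like model of acetonitrile, the lower reaction energy belongs to the trifluoroacetyl member.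

How often such an estimate holds was counted on some computed cases of the class; for further cases it may hold less often.

With the geometries unchanged, a better level, ωB97M-V/def2-TZVP, gives gas-phase reaction energies of -66.9 kcal/mol for the trifluoroacetyl member and -61.8 kcal/mol for the cyclopropyl member.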